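Look at the drawing, and at which groups sit on the reacting atoms: `N#C[C:9]#[C:4][CH2:5][O:6][S@:8](=O)c1ccccc1>>N#C[C:9](=[C:4]=[CH2:5])[S:8](=O)(c1ccccc1)=[O:6]`. As drawn, from left to right, this step is a [2,3] rearrangement of a propargyl sulfinate to an allenyl sulfone. What do you find along the chain of the reactant? A cyano group sits on C9, and C9 is triple-bonded to C4. C4 is joined to the methylene carbon C5, which carries O6. O6 links to S8, the sulfinate sulfur, and S8 also bears a doubly bonded oxygen and a phenyl ring. Which bonds must change? C5-O6 breaks, and O6 stays on S8. C9-S8 forms, joining the sulfur to the carbon that bears the cyano group. At the saddle point the reacting atoms C9, C4, C5, O6 and S8 form a ring of five atoms. What is new in the product? C9-C4 drops to a double bond, and C4-C5 rises to a double bond, giving an allene with a methylene end. O6-S8 rises to a double bond, and S8 now bears two doubly bonded oxygens, the phenyl ring and C9. Electronic energies in the gas phase, barriers from the reactant at its lowest located minimum; both levels on geometries from B3LYP-D3(BJ)/def2-SVP. Between M06-2X/def2-TZVP and ωB97M-V/def2-TZVP this step's barrier moves by -3.5 kcal/mol: from 30.4 kcal/mol to 26.9 kcal/mol. In its class, 85 steps computed alike, the same change comes to -2.7 kcal/mol in the median and to between -3.8 kcal/mol and -1.9 kcal/mol in eight of ten: this step lies inside that span. Take the barrier at M06-2X/def2-TZVP of a next step computed alike and add the median of its class; the barrier at ωB97M-V/def2-TZVP should lie within 1.1 kcal/mol of that: eight of ten or more of the steps counted came within the allowance. With nothing added this step's barriers at M06-2X/def2-TZVP and at ωB97M-V/def2-TZVP lie 3.5 kcal/mol apart; after the median is added the sum, 27.7 kcal/mol, stands 0.8 kcal/mol away, within the allowance. This step is one of the 85 steps counted.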